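Reading `O=[C:2]1[O:7][C@@H:6]2[CH:5]=[CH:3][C@@:4]1(Cl)[CH:11]=[C:8]2Br>>O=[C:2]=[O:7].Cl[c:4]1[cH:3][cH:5][cH:6][c:8](Br)[cH:11]1` from the left, chlorine sits on the bridgehead carbon C4 and bromine on C8, the alkene carbon right next to the other bridgehead, C6, which carries a hydrogen and the ring oxygen O7.

As drawn, from left to right, this step is a retro-Diels-Alder loss of carbon dioxide from the bicyclic adduct of a 2-pyrone and an alkyne.

The starting material `O=[C:2]1[O:7][C@@H:6]2[CH:5]=[CH:3][C@@:4]1(Cl)[CH:11]=[C:8]2Br` is a bridged lactone. Three bridges link C4 and C6: the ester unit C2 and O7, the alkene C3 and C5, and the bromine-bearing alkene C8 and C11. On the right stand two separate molecules. One is carbon dioxide, `O=[C:2]=[O:7]`, which holds C2 and O7. The other is `Cl[c:4]1[cH:3][cH:5][cH:6][c:8](Br)[cH:11]1`, a benzene ring in which C11 stands between the two halogen-bearing carbons.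

Two bonds are gone on the right: C4-C2, which tied the carbonyl carbon to the chlorine-bearing bridgehead, and C6-O7, which tied the ring oxygen to the other bridgehead. Nothing joins two atoms on the right that were apart on the left. O7-C2, a single bond in the lactone, rises to a double bond in carbon dioxide. C4-C3, C4-C11, C5-C6 and C6-C8, single bonds in the bicycle, are bonds of the benzene ring on the right, as are the alkene bonds C3-C5 and C11-C8.

Each reaction energy is taken between the separate, relaxed molecules of the two sides; the energies are electronic, in the gas phase; one set of geometries, optimised at B3LYP-D3(BJ)/def2-SVP, serves both levels.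

This step's reaction energy reads -53.6 kcal/mol at B3LYP-D3(BJ)/def2-SVP and -49.4 kcal/mol at ωB97M-V/def2-TZVP: the reaction energy shifts by +4.2 kcal/mol.

In this class, with 367 steps counted, the median shift is +3.6 kcal/mol, with eight of ten between +3.0 kcal/mol and +4.4 kcal/mol; among those counted, this step lies inside that span.

On a further step of the class, its reaction energy at B3LYP-D3(BJ)/def2-SVP plus 3.6 kcal/mol stands for the one at ωB97M-V/def2-TZVP, allowing 0.8 kcal/mol (how far the span above reaches from its median); such a margin covers the move from one level to the other and says nothing of the error left at the second.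

For this step the rule yields -53.6 kcal/mol plus 3.6 kcal/mol, that is -50.0 kcal/mol, where ωB97M-V/def2-TZVP gives -49.4 kcal/mol, 0.6 kcal/mol away, inside the margin.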